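Bonds to make, bonds to break: by atom label, they all stand in `C/[N:2]=[N+:8](\C)[N-:3]C(=O)C(F)(F)F.FC(F)(F)[C:4]#[CH:1]>>C[N:2]1[N:8](C)[N:3](C(=O)C(F)(F)F)[C:4](C(F)(F)F)=[CH:1]1`. Two new bonds are needed: N2-C1 forms and N3-C4 forms. No bond breaks outright as drawn. Read the way a synthetic chemist reads a scheme, this is a ring closure: an open chain and an alkyne end up as one ring.

The first reactant, `C/[N:2]=[N+:8](\C)[N-:3]C(=O)C(F)(F)F`, is an open chain of three nitrogens. N2 carries a methyl group and is double-bonded to N8, the middle nitrogen. N8 carries the other methyl group and the formal plus charge. N3, at the other end of the chain, carries the formal minus charge and the trifluoroacetyl group. The chain ends, N2 and N3, are the atoms that take up new bonds, and N8 takes up none.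

The second reactant, `[CH:1]#[C:4]C(F)(F)F`, is a terminal alkyne. C1 bears the hydrogen and C4 bears the trifluoromethyl group, with the triple bond C1-C4 between them. The scheme fixes the orientation: N2 goes onto the hydrogen-bearing C1, and N3 goes onto C4.

With both new bonds in place, N2-N8 drops to a single bond and C1-C4 drops to a double bond. N8-N3 is drawn single on both sides. The product, `C[N:2]1[CH:1]=[C:4](C(F)(F)F)[N:3](C(=O)C(F)(F)F)[N:8]1C`, is a five-membered ring running N2, N8, N3, C4, C1, and no formal charge is left on any atom.

At the saddle point the reacting atoms form a ring of five atoms. How high is this saddle point?

Energies are electronic, at B3LYP-D3(BJ)/def2-SVP; the barrier is counted from the complex of the two partners; each number in a solvent rests on single points at the gas-phase geometries and is set against the gas phase; 0.5 kcal/mol or less counts as about the same. The calculation arrives at a barrier of 11.9 kcal/mol in the gas phase. Acetonitrile raises the barrier by 0.9 kcal/mol in the conductor-like model and raises it by 0.6 kcal/mol in SMD. The trifluoroacetyl group stays on N3 and the trifluoromethyl group stays on C4 from reactants to product. Toluene raises the barrier by 0.5 kcal/mol in the conductor-like model and raises it by 0.2 kcal/mol in SMD: both count as about the same as in the gas phase. In the conductor-like model the barrier comes out about the same in acetonitrile and in toluene: 0.4 kcal/mol apart. The methyl groups likewise stay on N2 and N8 from reactant to product. By charge is meant the IAO charge. The labelled atoms are the nitrogens N2, N8 and N3 of the chain and the alkyne carbons C1 and C4; at them N2-C1 forms, N3-C4 forms, N2-N8 drops to a single bond and C1-C4 drops to a double bond. Signs aside, the labelled atoms bear 0.20 e less charge at the transition state than at the reactant end of the path. Take 100 steps computed alike whose labelled atoms bear over 0.10 e less charge, signs aside, at the transition state: acetonitrile in the conductor-like model lowers the barrier in 31 of them, leaves it about the same in 36 and raises it in 33; this step is among the 33 with the higher barrier; in SMD acetonitrile raises this step's barrier.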